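Two bonds concern us here, one to make and one to break, and we read them off the step as drawn: `C[N-:1]/[O+]=[CH:2]\[CH2:4][NH2:7]>>C[N:1](O[CH:2]=[CH2:4])[NH2:7]`. N1-N7 forms. N7-C4 breaks. C2-C4 rises to a double bond, and the bond between the oxygen and C2 drops to a single bond.

Let us take our time over the atoms. On the left, N1 carries the methyl group and a formal negative charge, the oxygen beside it carries a formal positive charge, and that oxygen is double-bonded to C2. C4 stands between C2 and the amino nitrogen N7. On the right, both formal charges are gone. N1 now carries the methyl group, the oxygen and N7, and the oxygen is still bonded to C2. The amino group has passed from C4 to N1 in the same step.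

The saddle point of this shift and the minima on both sides were optimised at B3LYP-D3(BJ)/def2-SVP in the gas phase, and every other level here is a single point on those geometries. What, then, do we want to know? How high is the barrier to this shift? What does each further level do to that number? And where does the product stand against the reactant at each level?

Before any energy goes on the board, we fix the convention. Barriers are counted from the minimum at the reactant end of the path; unless something else is named they are given in electronic energy, in the gas phase, at B3LYP-D3(BJ)/def2-SVP.

We take the shifts ahead of the barriers themselves, one level at a time. To begin, we strike the dispersion term from the board. At B3LYP-D3(BJ)/def2-SVP, in electronic energy, the D3(BJ) dispersion term moves the barrier, counted from the minimum at the reactant end of the path, by 0.4 kcal/mol, which counts as about the same. Next on the board, set against B3LYP-D3(BJ)/def2-SVP, M06-2X/def2-TZVP//B3LYP-D3(BJ)/def2-SVP lowers the barrier, counted from the minimum at the reactant end of the path, by 4.0 kcal/mol, both in electronic energy in the gas phase. Third on the board, set against B3LYP-D3(BJ)/def2-SVP, ωB97M-V/def2-TZVP//B3LYP-D3(BJ)/def2-SVP lowers the barrier, counted from the minimum at the reactant end of the path, by 5.8 kcal/mol, both in electronic energy in the gas phase.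

With the shifts on the board, we can write the barriers themselves, in the same order of levels. On the geometries optimised at B3LYP-D3(BJ)/def2-SVP, the saddle point's and those of the minima on both sides, the barrier in electronic energy above the minimum at the reactant end of the path in the gas phase comes to 47.7 kcal/mol at B3LYP-D3(BJ)/def2-SVP, 48.0 kcal/mol at B3LYP/def2-SVP, 43.7 kcal/mol at M06-2X/def2-TZVP and 41.8 kcal/mol at ωB97M-V/def2-TZVP.

Now the other end of the path, where the charges on N1 and the oxygen have gone and `C=CON(C)N` stands in place of `C[N-]/[O+]=C\CN`. What does that change of structure come to in energy? We start with the level of the geometry, which gives a -20.8 kcal/mol reaction energy in electronic energy between the minima at the two ends of the path at B3LYP-D3(BJ)/def2-SVP in the gas phase. Beside it we write a -21.2 kcal/mol reaction energy in electronic energy between the minima at the two ends of the path at B3LYP/def2-SVP//B3LYP-D3(BJ)/def2-SVP in the gas phase. Under these comes a -25.5 kcal/mol reaction energy in electronic energy between the minima at the two ends of the path at M06-2X/def2-TZVP//B3LYP-D3(BJ)/def2-SVP in the gas phase. The closing entry on the board is a -25.8 kcal/mol reaction energy in electronic energy between the minima at the two ends of the path at ωB97M-V/def2-TZVP//B3LYP-D3(BJ)/def2-SVP in the gas phase.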